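`c1cncc([C:5]2=[CH:8][CH2:7][C:2](=[O:9])[CH2:3]2)c1>>[O+:9]#[C-:2].c1cncc([C:5]([CH:8]=[CH2:7])=[CH2:3])c1`

`Cl[C:5]1=[CH:8][CH2:7][C:2](=[O:9])[CH2:3]1>>[O+:9]#[C-:2].Cl[C:5]([CH:8]=[CH2:7])=[CH2:3]`

The two reactions shown share their class: either one, taken from left to right as drawn, is a cheletropic loss of carbon monoxide from a cyclic ketone to a diene.

Same in both the 3-pyridyl member and the chloro member: the left-hand side is one molecule, a five-membered ring ketone with one double bond in the ring, and the right-hand side is two molecules, carbon monoxide and an open-chain diene. Going round the ring: C2, C3, C5, C8, C7, with O9 on C2 and the ring double bond between C5 and C8. Two bonds break, C7-C2 and C3-C2. C2 and O9 make up the carbon monoxide, and C2-O9 is drawn double on the left, triple on the right. The other four ring carbons make up the chain C3, C5, C8, C7. C7-C8 rises to a double bond, C5-C3 rises to a double bond, and C8-C5 drops to a single bond. The one changed group sits on C5: a 3-pyridyl group in the 3-pyridyl member, joined through a carbon of its own ring, and a chlorine atom in the chloro member. On both sides it stands on an atom whose bonds change, C5 being an end of C8-C5 and of C5-C3. C5 is next to C3, an end of C3-C2; C7, the end of C7-C2, is two bonds from C5 through C8.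

The four reaction energies are computed at B3LYP-D3(BJ)/def2-SVP for the gas phase; lower means more negative or less positive, and a lower member is named only where the two differ by more than 1.0 kcal/mol; the structures of reactants and products were optimised once, at B3LYP-D3(BJ)/def2-SVP, and their harmonic frequencies come from that level too; one definition serves both members: right-hand side less left-hand side, taken between the separate, relaxed molecules of the two sides; each free energy is that of ideal gases at 1 atm and 298.15 K; two product molecules have more free motion than the one reactant had, and only the free energy counts that gain of entropy.

For the reaction energy in electronic energy the calculation returns 32.0 kcal/mol for the 3-pyridyl member and 28.3 kcal/mol for the chloro member; the two differ by 3.7 kcal/mol, with the chloro member the lower.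

Taken in free energy, the reaction energy is 17.5 kcal/mol in the 3-pyridyl member's case and 13.5 kcal/mol in the chloro member's; the two differ by 4.0 kcal/mol, with the chloro member the lower.

On paper, the chloro member's reaction forwards and the 3-pyridyl member's backwards add up to an exchange, whose energy is the chloro member's reaction energy less the 3-pyridyl member's.

The shifts from electronic energy to free energy are -14.5 kcal/mol (the 3-pyridyl member) and -14.8 kcal/mol (the chloro member); the difference reads -3.7 kcal/mol in electronic energy and -4.0 kcal/mol in free energy and so changes by 0.3 kcal/mol.

The count for this class covers 320 pairs built from 264 reactions: 0.3 kcal/mol is the median size of a difference's change, 14.8 kcal/mol that of a reaction energy's shift; in eight pairs out of ten the change is 0.7 kcal/mol or less; 192 pairs can be ranked in electronic energy, and in free energy the ranking is unchanged in 163, reversed in none and lost, as too close, in 29; this pair was itself counted.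

In the case of one more pair from this class, carry the difference in electronic energy over unchanged; eight times out of ten the difference in free energy lies within 0.7 kcal/mol of that; the ranking is kept in 163 of 192 ranked pairs; for a single reaction energy the median shift is 14.8 kcal/mol, two times the difference's 0.3 kcal/mol or more; agreement between the two settings is counted; the accuracy of the harmonic treatment is a separate matter.

This pair's own difference changes by 0.3 kcal/mol between the two settings, within the rule's 0.7 kcal/mol; in electronic energy as in free energy, the lower reaction energy belongs to the chloro member.

How often such an estimate holds was counted on some computed cases of the class; for further cases it may hold less often.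

With the geometries unchanged, a better level, ωB97M-V/def2-TZVP, gives electronic reaction energies of +26.1 kcal/mol for the 3-pyridyl member and +24.0 kcal/mol for the chloro member.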